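The ring of six atoms in which the bonds change can be read off the reaction as drawn: `CO/[CH:5]=[CH:8]\[CH:1]=[CH2:7].N#C[C:2]#[CH:9]>>CO[C@@H:5]1[CH:8]=[CH:1][CH2:7][C:2](C#N)=[CH:9]1`. It runs through C7, C1, C8, C5, C9 and C2. The open chain supplies C7, C1, C8 and C5, with the methoxy group on C5. The triple bond supplies C2 and C9, with the cyano group on C2. Two bonds form, C7-C2 and C5-C9, so the ring closes. C1-C8 rises to a double bond. C7-C1 and C8-C5 drop to single bonds, and C2-C9 drops to a double bond. As drawn, from left to right, this step is a Diels-Alder reaction with an alkyne as the dienophile.

One saddle point lies between these two ends. Which number is its barrier, and what does that number depend on?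

How high is the barrier in the convention of this text? Here the level is ωB97M-V/def2-TZVP//B3LYP-D3(BJ)/def2-SVP in the gas phase, energies are told in electronic energy and a barrier is measured from the separated molecules, save where something else is named. The calculation arrives at a 22.1 kcal/mol barrier at ωB97M-V/def2-TZVP//B3LYP-D3(BJ)/def2-SVP in the gas phase, in electronic energy, above the separated molecules.

Does the number change with the starting point of the count? The two partners meet in a complex at the reactant end of the path, and this minimum offers a second zero. The same saddle point also carries a 24.7 kcal/mol barrier at ωB97M-V/def2-TZVP//B3LYP-D3(BJ)/def2-SVP in the gas phase, in electronic energy, above the complex of the two partners.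

How far apart do the two zeros lie on the geometry's own level? Counted from the complex of the two partners the barrier in electronic energy at B3LYP-D3(BJ)/def2-SVP in the gas phase is 4.1 kcal/mol higher than counted from the separated molecules. The depth of the complex is no sharp number here: in a double-zeta basis close partners borrow each other's basis functions, and that lowers both the complex and the transition state by a few kcal/mol against the separated molecules.

Now the structures stay fixed and the method of the energy changes. What does each level give? On the geometries optimised at B3LYP-D3(BJ)/def2-SVP, the saddle point's and those of the minima on both sides, the barrier in electronic energy above the separated molecules in the gas phase comes to 16.2 kcal/mol at B3LYP-D3(BJ)/def2-SVP, 21.6 kcal/mol at M06-2X/def2-TZVP, 14.4 kcal/mol at PBE0-D3(BJ)/def2-SVP, 23.2 kcal/mol at ωB97X-D/def2-TZVP and 22.1 kcal/mol at ωB97M-V/def2-TZVP.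

How far does each one move from the level that produced the geometries? With B3LYP-D3(BJ)/def2-SVP as the reference, M06-2X/def2-TZVP//B3LYP-D3(BJ)/def2-SVP gives a barrier, counted from the separated molecules, that is 5.4 kcal/mol higher, in electronic energy in the gas phase. Next, with B3LYP-D3(BJ)/def2-SVP as the reference, PBE0-D3(BJ)/def2-SVP//B3LYP-D3(BJ)/def2-SVP gives a barrier, counted from the separated molecules, that is 1.8 kcal/mol lower, in electronic energy in the gas phase. Last, with B3LYP-D3(BJ)/def2-SVP as the reference, ωB97X-D/def2-TZVP//B3LYP-D3(BJ)/def2-SVP gives a barrier, counted from the separated molecules, that is 7.0 kcal/mol higher, in electronic energy in the gas phase.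

Where does the step lead? The product `CO[C@@H:5]1[CH:8]=[CH:1][CH2:7][C:2](C#N)=[CH:9]1` holds two double bonds in its six-membered ring, C1-C8 and C2-C9. The step has a reaction energy of -57.0 kcal/mol at B3LYP-D3(BJ)/def2-SVP in the gas phase, in electronic energy, between the minima at the two ends of the path. It also has a reaction energy of -60.6 kcal/mol at ωB97M-V/def2-TZVP//B3LYP-D3(BJ)/def2-SVP in the gas phase, in electronic energy, between the minima at the two ends of the path.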